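Student: Which bonds change when these two molecules react, and how high is the barrier of the step?

Tutor: In `CC(=O)[C:5](C)=[CH2:8].C[CH:1](C)[CH3:3]>>C[C:1](C)=[CH2:3].CC(=O)[CH:5](C)[CH3:8]` the bonds to be made are H1-C5 and H3-C8, and the bonds to be broken are C1-H1 and C3-H3. What changes in this step is this: two carbon-hydrogen bonds form, two carbon-hydrogen bonds break, a carbon-carbon single bond becomes a double bond and a carbon-carbon double bond becomes a single bond; the class of this step holds steps that start from two molecules, taken from a public data set and computed anew, that share one pattern of such changes with it. For the class it counts which bonds change and which of them share an atom, nothing else in the molecules; no member has more than 10 non-hydrogen atoms.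

Start with the molecule on the left, `[CH2:8]=[C:5](C)C(C)=O`, which is methyl isopropenyl ketone. Its C5 bears a methyl group and an acetyl group, and C5 is doubly bonded to C8, a methylene end with two hydrogens of its own. The partner, `C[CH:1](C)[CH3:3]`, is isobutane. Its C1 is the tertiary carbon, bearing H1 and three methyl groups; one of those methyl groups is C3, and H3 is one of the three hydrogens on C3. H1 and H3 stand on neighbouring carbons, C1 and C3, and their new partners, C5 and C8, are neighbours as well. At the saddle point the reacting atoms C1, H1, C5, C8, H3 and C3 form a ring of six atoms, in that order. In the products C1-C3 rises to a double bond and C5-C8 drops to a single bond. The new alkene, `[CH2:3]=[C:1](C)C`, is isobutene, with two methyl groups on C1 and C3 as a methylene end. The new ketone, `CC(=O)[CH:5](C)[CH3:8]`, is methyl isopropyl ketone: C5 now bears the former H1, and C8 is a methyl group that holds the former H3.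

Both barriers count from the separated molecules, at B3LYP-D3(BJ)/def2-SVP in the gas phase, with geometries and harmonic frequencies of that level; in this class two molecules meet at the saddle point. Vibrations keep half a quantum each even at absolute zero: the zero-point energy; its change on the way to the saddle point goes into the barrier. -3.0 kcal/mol: that is the correction of this step, whose barrier is 39.6 kcal/mol in electronic energy and 36.6 kcal/mol with zero-point energy. Counted over 74 of the class's steps, the correction has a median of -3.3 kcal/mol; the middle four fifths reach from -4.0 kcal/mol to -2.7 kcal/mol; the step told here lies inside that range. A margin of 0.7 kcal/mol around the electronic barrier less 3.3 kcal/mol took in at least four in five of these steps: keep it for a further step. Here: 39.6 kcal/mol less 3.3 kcal/mol leaves 36.3 kcal/mol, against 36.6 kcal/mol computed: 0.3 kcal/mol apart, inside the margin. With the geometries unchanged, a better level, ωB97M-V/def2-TZVP, gives this step an electronic barrier of 49.5 kcal/mol.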